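For the step `C[C:3](/C=C\[CH:4]=[CH:8]\O)=[O:7]>>C[C:3]12C=C[CH:4]1[CH:8](O)[O:7]2`, which bonds change between the labelled atoms, and what do its computed barriers say for a next step of its class? C3 is a ketone carbon that carries a methyl group and O7, C8 is an enol carbon that carries a hydroxyl group and a hydrogen, and C4, its doubly bonded neighbour, carries a hydrogen. Sorted by what happens to the bonds, this step stands with steps that start from one molecule, from a public data set, recomputed alike, in which likewise a carbon-carbon bond forms, a carbon-oxygen bond forms, a carbon-carbon double bond becomes a single bond and a carbon-oxygen double bond becomes a single bond. In the steps of one class the same bonds change and the same ones share an atom; the members have at most 9 non-hydrogen atoms. The reactant is one open chain, with a ketone at one end and an enol at the other. Two unlabelled carbons joined by a double bond link C3 to C4. Two bonds form in this step: C3-C4 joins the ketone carbon to the inner enol carbon, and C8-O7 joins the hydroxyl-bearing carbon to the ketone oxygen. C8-C4 drops to a single bond, and C3-O7 drops to a single bond. The product is bicyclic: two four-membered rings share the new C3-C4 bond, one of them all carbon and holding a double bond, the other holding O7 between C3 and C8. C3 now bears the methyl group, O7, C4 and an alkene carbon, and C8 bears the hydroxyl group, a hydrogen, O7 and C4. The geometries come from B3LYP-D3(BJ)/def2-SVP; the barriers, electronic energies in the gas phase, count from the minimum at the reactant end of the path. From M06-2X/def2-TZVP to ωB97M-V/def2-TZVP this step's barrier goes from 66.1 kcal/mol to 63.3 kcal/mol: by -2.8 kcal/mol. That move has a median of -1.8 kcal/mol in its class (118 steps computed alike) and runs from -2.7 kcal/mol to -0.7 kcal/mol in eight of ten: this step lies under the lower end of that span. What to allow for on a next step of this class computed alike: 1.1 kcal/mol around the barrier at M06-2X/def2-TZVP with the class's median added, as in eight of ten or more of these steps. Two distances for this step: 2.8 kcal/mol between its barriers at M06-2X/def2-TZVP and at ωB97M-V/def2-TZVP as they stand, 1.0 kcal/mol once the median is added (64.3 kcal/mol): the latter is within the allowance; that allowance is the span's longer side from the median: a step can lie beyond the end nearer the median and within the allowance. This step belongs to the 118 steps counted.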